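`CC(=O)N(C)[C@H]1C[C@@:7]2(C)[N:8]=[N:6][C@@H:1]1[N:2]=[N:9]2`

The forecaster thought first of the skeleton, a bicycle with three bridges running between C1 and C7. The step as drawn runs `CC(=O)N(C)[C@H]1C[C@@:7]2(C)[N:8]=[N:6][C@@H:1]1[N:2]=[N:9]2>>CC(=O)N(C)[C@H]1C[C:7](C)=[N:8][N:6]=[CH:1]1.[N:2]#[N:9]`. The step drawn here, read from left to right, is a retro-Diels-Alder loss of dinitrogen from the bicyclic adduct of an azine and an alkene.

Reading the drawing is straightforward. Two of the bridges are pairs of doubly bonded nitrogens, one running from N2 to N9 and the other from N6 to N8. The third bridge is made of two carbons: a methylene group next to C7, and next to C1 a carbon that carries the amide group. C7 also bears a methyl group, while C1 bears one hydrogen. Two bonds break, C7-N9 and N2-C1, and the N2 and N9 pair leaves as dinitrogen. The ring left behind has six members. In that ring C7-N8 and C1-N6 each rise to a double bond, and N6-N8 drops to a single bond, while in the departing pair N2-N9 rises to a triple bond.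

The forecaster reasoned that dinitrogen would be an exceptionally stable fragment to lose, and that the remaining ring would gain conjugation across its carbon-nitrogen-nitrogen-carbon unit. That should make the step release a great deal of energy. The forecaster concluded that such a step should have an early transition state, with the breaking bonds only moderately stretched. The barrier was thought to lie under those of plain nitrogen extrusions that would leave an unconjugated product. The forecaster reasoned that two sigma bonds lengthening in one event would keep that barrier from being small. The forecaster expected the two breaking bonds to differ. The forecaster reasoned that the methyl group on C7 would help stabilize the new carbon-nitrogen double bond there, so C7-N9 should run ahead and be the longer bond at the transition state. N2-C1 should lag somewhat, with only a hydrogen on C1.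

Now to the energies. Energies are given in electronic energy at ωB97M-V/def2-TZVP//B3LYP-D3(BJ)/def2-SVP in the gas phase, unless something else is named, and a barrier is counted from the reactant at its lowest located minimum. For the whole step the calculation gives a -36.3 kcal/mol reaction energy in electronic energy between the separate, relaxed molecules of the two sides at ωB97M-V/def2-TZVP//B3LYP-D3(BJ)/def2-SVP in the gas phase. Between the bicycle and the saddle point lies a barrier in electronic energy above the reactant at its lowest located minimum at ωB97M-V/def2-TZVP//B3LYP-D3(BJ)/def2-SVP in the gas phase that comes to 12.2 kcal/mol. The blind forecast of 28.0 kcal/mol for the barrier in electronic energy above the reactant at its lowest located minimum at ωB97M-V/def2-TZVP//B3LYP-D3(BJ)/def2-SVP in the gas phase lies 15.8 kcal/mol over the calculated value.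

Next come the two bonds that have to go. Along the path, the optimised structures have C7-N9 measuring 1.49 Å at the reactant end of the path and then C7-N9 measuring 1.84 Å at the transition state. The forecast of 2.20 Å for C7-N9 is 0.36 Å longer than the calculated value. On the C1 side of the bicycle, the computed path has N2-C1 measuring 1.47 Å at the reactant end of the path and then N2-C1 measuring 1.78 Å at the transition state. For this bond, the forecast of 2.02 Å for N2-C1 is 0.24 Å longer than the calculated value. Set side by side, N2-C1 at the transition state, 1.78 Å, is shorter than C7-N9, 1.84 Å. The path runs in one stage, and along the path C7-N9 and N2-C1 change together.

How far has the rest of the molecule come at that point? By bond order is meant the Wiberg bond order in the IAO basis, by charge the IAO charge, at B3LYP-D3(BJ)/def2-SVP. The two breaking bonds show C7-N9 with a bond order of 0.54 at the transition state and N2-C1 with a bond order of 0.59. Inside the ring that stays, the calculation has C7-N8 with a bond order of 1.26, C1-N6 with a bond order of 1.27 and N6-N8 with a bond order of 1.53. The departing nitrogen pair has N9-N2 with a bond order of 2.34.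

The nitrogens of that pair can be followed by their charges as well. The computed values are -0.12 e on N9 at the reactant end of the path and -0.06 e on N9 at the transition state. Its partner has -0.10 e on N2 at the reactant end of the path and -0.04 e on N2 at the transition state.

That leaves the question of where the saddle point sits along the path. C7-N9 has covered 44% of the way to its product bond order, and N2-C1 has covered 39% of the way to its product bond order. On average the two breaking bonds stand at 41% of their change in bond order. C7-N9 and N2-C1 are about equally far along at the transition state, with a synchronicity of 0.95 at the transition state. The blind forecast that the transition state would be early does not hold: the transition state is central.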